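`CC(N[CH2:5]O)[CH:1]=[O:3]`

Four atoms make up the ring in which everything happens: C5, H5, O3 and C1. In the reactant `CC(N[CH2:5]O)[CH:1]=[O:3]` the carbon C5 carries H5 and a hydroxyl group and is bonded to the nitrogen, while C1 is the carbonyl carbon, doubly bonded to O3. In the product `CC1N[CH:5](O)[CH:1]1[OH:3]` the drawing shows a saturated ring made of C1, C5, the nitrogen and the carbon that bears the methyl group, with a hydroxyl group on each of C1 and C5.

Reading one drawing against the other gives the list of changes. C5-C1 forms. O3-H5 forms. C5-H5 breaks. C1-O3 drops to a single bond. That is all the drawings can tell, and a sceptic has to ask for the rest. How high is the climb? Where on the path does the top lie? Which of the changing bonds has come further when the top is reached? Is there a pause somewhere on the way?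

Two conventions have to be fixed, or the numbers mean nothing. For what follows, charges are IAO charges and bond orders are Wiberg bond orders in the IAO basis. Likewise, energies are given in electronic energy at B3LYP-D3(BJ)/def2-SVP in the gas phase, unless something else is named, and a barrier is counted from the minimum at the reactant end of the path.

Now to the path itself. The hydrogen H5 is the atom to watch near the middle, along with the gap between the two carbons. The computed path shows that at 51% of the stretch of the path in which the bonds change the electronic energy at B3LYP-D3(BJ)/def2-SVP in the gas phase is 73.9 kcal/mol above the minimum at the reactant end of the path, with C5-C1 at 1.98 Å (bond order 0.22), O3-H5 at 1.57 Å (0.04), C5-H5 at 1.32 Å (0.41).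

What has to be known next is the position of the top. In the calculation, the transition state comes at 65% of the stretch of the path in which the bonds change. How does that place look when it is judged by the bonds? Here judged by how far the bond changes have come, the transition state is central.

Then comes the question of which bond has travelled further at that point. On the breaking bond and the new carbon-carbon bond, C5-H5 is further along than C5-C1 at the transition state. On the two bonds that hold the hydrogen, C5-H5 is further along than O3-H5 at the transition state.

Is there a pause on the way? By the bond orders, along the path the bonds change in one stage.

Beyond the top, the things to look at are the new hydroxyl group on C1 and the closing ring. Close to the product end, at 94% of the stretch of the path in which the bonds change the electronic energy at B3LYP-D3(BJ)/def2-SVP in the gas phase is 46.1 kcal/mol above the minimum at the reactant end of the path, with C5-C1 at 1.89 Å (bond order 0.82), O3-H5 at 0.98 Å (0.79), C5-H5 at 2.13 Å (0.01).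

There remains the height of the climb, and whether it depends on the method that evaluates it. The path's own top corresponds to a barrier in electronic energy above the minimum at the reactant end of the path at B3LYP-D3(BJ)/def2-SVP in the gas phase that comes to 85.9 kcal/mol. An energy evaluated on the same geometries yields a barrier in electronic energy above the minimum at the reactant end of the path at ωB97M-V/def2-TZVP//B3LYP-D3(BJ)/def2-SVP in the gas phase that comes to 85.7 kcal/mol.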